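`[Pd+:3](<-[P:4](C(C)(C)C)(C)C(C)(C)C)([c:1]1n(/c(sc1C(C)C)=N/S(=O)(=O)c1cc(C#N)ccc1C#N)C)<-[OH:2][B-:6]1(OCCO1)[c:5]1ccc(cc1)F`

On both sides of this step, Pd3 keeps the five-membered ring through C1, a ring with sulfur, a methyl group on nitrogen, an isopropyl group and a sulfonyl imine that carries a dicyanophenyl ring. Pd3 also keeps P4 and O2, and O2 stays on B6, outside the five-membered ring that B6 forms with two oxygens and an ethane bridge. The step reads `[Pd+:3](<-[P:4](C(C)(C)C)(C)C(C)(C)C)([c:1]1n(/c(sc1C(C)C)=N/S(=O)(=O)c1cc(C#N)ccc1C#N)C)<-[OH:2][B-:6]1(OCCO1)[c:5]1ccc(cc1)F>>[Pd:3]([c:1]1n(C)/c(=N/S(=O)(=O)c2c(C#N)ccc(C#N)c2)sc1C(C)C)([c:5]1ccc(cc1)F)(<-[P:4](C(C)(C)C)(C(C)(C)C)C)<-[OH:2][B:6]1OCCO1`. What happens here is an aryl transfer from boron to palladium (a transmetalation). On the left, B6 carries the para-fluorophenyl group through C5, and this is the group that moves. The neural network potential OrbMol v2 gave the energies and geometries. The phosphine is di-tert-butylmethylphosphine, bound through P4. At the start C5 is bound to B6 and already reaches the fourth site on Pd3. The bond Pd3-C5 is completed, and C5-B6 is lost.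

The drawing leaves several questions open. Which atoms face each other on Pd3 as the group crosses? At the saddle point C5 stands opposite P4, and O2 opposite C1. How far has C5 travelled at the transition state, and how much of C5-B6 survives there? Pd3-C5 is 2.12 Å in the transition state, against 2.34 Å in the form it leaves and 2.03 Å in the form it reaches. C5-B6 moves from 1.64 Å in the form it leaves to 1.97 Å at the saddle point. Does the angle between the two carbons on Pd3 change as the new bond forms? At the saddle point the angle C1-Pd3-C5 comes to 91°; it is 101° in the form it leaves and 83° in the form it reaches. What happens to the shape at B6? The total of the angles between the oxygens at B6 goes from 329° in the form it leaves to 342° at the transition state and to 360° in the form it reaches. How firmly does O2 stay attached to B6? At the saddle point B6-O2 comes to 1.47 Å; it is 1.54 Å in the form it leaves and 1.39 Å in the form it reaches. Does P4 feel the arrival of the aryl group opposite it? Pd3-P4 runs from 2.29 Å in the form it leaves to 2.36 Å at the saddle point and to 2.44 Å in the form it reaches. Does the ring at C1 take part? Pd3-C1 stands at 1.98 Å at the saddle point, against 1.99 Å in the form it leaves and 1.98 Å in the form it reaches. The potential imitates ωB97M-V in def2-TZVPD.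

The energies come next. Counting starts at the first minimum, in gas-phase electronic energy, save where noted. The transfer climbs a barrier of 6.9 kcal/mol in electronic energy. A single starting conformer lies behind the barrier. The second minimum sits 3.8 kcal/mol below the first in electronic energy. The same profile gives 10.7 kcal/mol in electronic energy for the reverse step. The thermal treatment gives a barrier of 4.4 kcal/mol in free energy at 298 K, Grimme's treatment of low modes. In free energy at 298 K, the end minus the start is -5.9 kcal/mol. Only this step of the coupling was computed, starting from the bound boronate.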